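In `CC(C)(C(F)F)[c:8]1[n:2][s:1][c:6](=O)[o:7]1>>CC(C)(C(F)F)[C:8]#[N+:2][S-:1].O=[C:6]=[O:7]`, two bonds have to be broken, C8-O7 and S1-C6, and no pair of atoms that stood apart has to be joined. The step drawn here, read from left to right, is a loss of carbon dioxide from a 1,3,4-oxathiazol-2-one to a nitrile sulfide. The reactant is a five-membered ring of one sulfur, one nitrogen, one oxygen and two carbons, and it carries no formal charges. In this ring, C6 stands between S1 and O7 and carries a carbonyl oxygen outside the ring, while C8 stands between O7 and N2. C8 also carries the side chain: one carbon bearing two methyl groups and a difluoromethyl group. The product side has two separate molecules. One is carbon dioxide, whose carbon is C6, with O7 as one of its oxygens and the carbonyl oxygen of the ring compound as the other. C6-O7 rises to a double bond in this molecule. The other is the open-chain nitrile sulfide, which runs from C8 through N2 to S1. C8-N2 is drawn as a triple bond here. N2 bears a formal positive charge, and S1, bound to N2 alone, bears a formal negative charge. Electronic energies in the gas phase are used throughout; the two levels differ in how the energy is computed, not in the structures: the geometries are those of B3LYP-D3(BJ)/def2-SVP; each reaction energy is taken between the separate, relaxed molecules of the two sides. This step's reaction energy is 17.1 kcal/mol at B3LYP-D3(BJ)/def2-SVP and 13.5 kcal/mol at B3LYP-D3(BJ)/def2-TZVP: the reaction energy shifts by -3.6 kcal/mol. For this class (261 counted steps), the median shift is -2.9 kcal/mol and eight of ten fall between -3.2 kcal/mol and -2.2 kcal/mol; among those counted, this step lies under that span. With a further step of this class in hand, the class's rule gives that step's reaction energy at B3LYP-D3(BJ)/def2-TZVP as the one at B3LYP-D3(BJ)/def2-SVP less 2.9 kcal/mol; 0.7 kcal/mol is the margin, as far as that span reaches from the median; that margin is on the change of level alone. On this step: 17.1 kcal/mol less 2.9 kcal/mol gives 14.2 kcal/mol; the calculation at B3LYP-D3(BJ)/def2-TZVP has 13.5 kcal/mol, a gap of 0.7 kcal/mol, inside the margin; a step beyond the span's end nearer the median can still lie inside the margin, which is the span's longer side.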